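`C[N:1]1[C:8](=O)[CH2:3][C@H:2]1C=O`

N1 carries a methyl group and sits in a four-membered ring with C8, C3 and C2. C8 is a carbonyl carbon bonded to N1 and to C3, so the ring is a beta-lactam and N1-C8 is its amide link. C3 is a plain methylene with two hydrogens. C2 is the ring carbon bonded to N1; it bears one hydrogen and a formyl group, and it is the one stereocentre in the molecule. The whole step as drawn: `C[N:1]1[C:8](=O)[CH2:3][C@H:2]1C=O>>C[N:1]=[C:8]=O.O=C[CH:2]=[CH2:3]`.

Note to self: walk round the ring. N1 to C8, C8 to C3, C3 to C2, C2 back to N1. That makes four ring bonds, and the products tell me what happens to each. One product, `C[N:1]=[C:8]=O`, holds N1 and C8, with the methyl group on N1 and the oxygen on C8; this is methyl isocyanate. The other, `[CH2:3]=[CH:2]C=O`, holds C2 and C3, with the formyl group on C2; this is acrolein. Nothing links the two products. So the ring is cut along two opposite edges: C3-C8 breaks and C2-N1 breaks. The other two ring bonds stay, and each changes order: C3-C2 rises to a double bond and N1-C8 rises to a double bond.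

Now the bookkeeping. C8 ends with two double bonds, one to N1 and one to its oxygen. No hydrogen moves: C3 keeps both of its hydrogens and C2 keeps its one. The carbon-carbon double bond of the second product stands right next to the formyl group, so that product has two double bonds joined by one single bond. Neither product has a stereocentre. No atom bears a formal charge on either side of the arrow. All four bond changes belong to this one step.

How high is the barrier to this cleavage?

Each number in a solvent rests on single points at the gas-phase geometries, in electronic energy at B3LYP-D3(BJ)/def2-SVP, and is set against the gas phase; the barrier is counted from the minimum at the reactant end of the path; up to 0.5 kcal/mol counts as about the same. The calculation gives this step a barrier of 53.6 kcal/mol in the gas phase. In the conductor-like model acetonitrile raises the barrier by 1.0 kcal/mol and toluene raises it by 0.5 kcal/mol: the second counts as about the same as in the gas phase. In SMD acetonitrile raises the barrier by 0.9 kcal/mol and toluene raises it by 0.8 kcal/mol. For each solvent the two continuum models, the conductor-like one and SMD, give barriers within 0.5 kcal/mol of each other. The charges are IAO charges. The labelled atoms are N1, C2, C3 and C8, the ring atoms of the lactam as drawn, and at them C3-C8 and C2-N1 break while C3-C2 and N1-C8 each rise to a double bond. The labelled atoms bear 0.18 e more charge, whatever its sign, at the transition state than at the reactant end of the path. Of every 100 steps computed alike whose labelled atoms bear over 0.10 e more charge, signs aside, at the transition state, acetonitrile in the conductor-like model lowers the barrier in 64, leaves it about the same in 20 and raises it in 16: this step is one of the 16 with the higher barrier; in SMD acetonitrile raises this step's barrier.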